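Here is the step, `C(=O)(c1cc(ccc1O)N([C:7]([O:9][C:2](C)([CH3:4])C)=[O:6])Cn1c(nc2c1cccc2)S)O>>[CH2:4]=[C:2](C)C.Sc1n(CN(c2ccc(O)c(C(O)=O)c2)[C:7](=[O:9])[OH:6])c2c(cccc2)n1`: how high is its barrier, and where does H4 sit at the saddle point?

Seeing the structures, the forecaster thought that O6 would pull H4 off C4 while C2-O9 would break. In kind, the step is a loss of isobutene from a tert-butyl carbamate.

Look at the drawn reactant with me. C2 is bonded to O9 and to three methyl carbons, and one of those carbons is C4, which carries H4. O9 is bonded to C7, and C7 carries O6 as its carbonyl oxygen and also a nitrogen. That nitrogen bears a benzene ring with a hydroxyl and a carboxylic acid group, and a methylene group joined to a fused ring system. In the products, C2 and C4 make the double bond of isobutene, and the former H4 sits on O6. So O6-H4 forms, and C2-O9 and C4-H4 break. C7-O6 turns into a single bond, O9-C7 becomes double, and C2-C4 rises to a double bond.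

Now follow the reasoning from there. The forecaster reasoned that the tertiary centre C2 should carry positive charge well. It expected C2-O9 to stretch far ahead of the other changes, giving a transition state with the character of an ion pair. The forecaster argued that the nitrogen lone pair would feed the carbonyl and make O6 a good base. It thought that the aryl ring and its carboxylic acid group would slightly weaken that donation and make the departing group a slightly better one. The forecaster judged that these effects would roughly cancel. The forecaster inferred the size of the barrier from the heating it thought this elimination would require. It expected a small entropy gain at the loosening transition state to lower the value slightly.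

For the hydrogen, the forecaster pictured the carbon giving up H4 as next to the cation-like C2 and therefore acidic. It pictured O6 as strongly basic, so H4 should be shared about equally by the two atoms.

Now to the calculation. The source of both energies and geometries is OrbMol v2 (a neural network potential). The potential stands in for ωB97M-V with def2-TZVPD. Every electronic energy includes a correction from a small network taught on related steps at the potential's target DFT level. For the numbers here, the scale is gas-phase free energy (low modes after Grimme, at 298 K and 1 atm), from the reactant-side minimum.

Take the height of the step. The computed step has a barrier of 32.7 kcal/mol. The blind forecast of 35.0 kcal/mol for the barrier came out 2.3 kcal/mol too high. For the overall balance of the step, the calculation yields an energy of reaction of 5.2 kcal/mol from one end of the path to the other, with the products still together as one complex. A single initial conformer underlies the barrier.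

Next, the carbon-oxygen bond that breaks. The optimised structures show C2-O9 measuring 1.48 Å in the path's first minimum and a C2-O9 distance of 2.25 Å in the transition structure.

How far have the bonds changed at the transition state? The bond orders are of Wiberg's kind, from GFN2-xTB. Around C2 the saddle point has C2-O9 with a bond order of 0.17 at the saddle point and C2-C4 with a bond order of 1.36. Around C7 the same structure has C7-O6 with a bond order of 1.36 and O9-C7 with a bond order of 1.44. Around H4 it has C4-H4 with a bond order of 0.56 and O6-H4 with a bond order of 0.26.

Now the distances around H4, which is your second question. On the carbon side, the computed structures show C4-H4 of length 1.09 Å at the path's reactant end and a C4-H4 distance of 1.24 Å at the saddle. The guess of 1.30 Å for C4-H4 came out 0.06 Å too long. On the oxygen side, they show O6-H4 of length 0.98 Å at the path's product end and an O6-H4 distance of 1.43 Å at the saddle point. The guess of 1.31 Å for O6-H4 turned out 0.12 Å too short. Thermal terms come from the uncorrected potential.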